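A: What does this step do to its atoms, and how far does its figure shift from one calculation to the other?

B: Look first at the groups around the reacting atoms in the drawing: `C/[N+:3]([CH2-:8])=[CH:9]\C#N.C[CH:2]=[CH2:4]>>C[N:3]1[CH2:8][C@@H:2](C)[CH2:4][C@@H:9]1C#N`. The step drawn here, read from left to right, is a 1,3-dipolar cycloaddition of an azomethine ylide to an alkene. On the left stands the ylide `[CH2-:8]/[N+:3](C)=[CH:9]/C#N`. Its N3 carries a methyl group and a positive formal charge, and C8, a methylene end with a negative formal charge, is bonded to N3. C9, double-bonded to N3, bears the cyano group and one hydrogen. Its partner is the alkene `[CH2:4]=[CH:2]C`, where C2 bears a methyl group and one hydrogen and C4 is a methylene end. On the right stands `C[C@H:2]1[CH2:4][C@H:9](C#N)[N:3](C)[CH2:8]1`, which holds a five-membered ring. Its new bonds are C9-C4 and C8-C2. No bond is gone entirely: C4-C2 drops to a single bond, and the double bond from the nitrogen to C9 is drawn single in the product. N3 and C8 carry no formal charge on the product side.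

Both levels are run on one set of geometries, from B3LYP-D3(BJ)/def2-SVP; all energies are electronic energies in the gas phase; a reaction energy is the difference between the separate, relaxed molecules of the two sides. For this step the calculation gives a reaction energy of -59.5 kcal/mol at M06-2X/def2-TZVP and of -64.1 kcal/mol at ωB97M-V/def2-TZVP: the reaction energy shifts by -4.6 kcal/mol. In this class, with 449 steps counted, the median shift is -4.5 kcal/mol, with eight of ten between -5.3 kcal/mol and -3.6 kcal/mol; this step, one of those counted, lies inside that span. With a further step of this class in hand, the reaction energy at ωB97M-V/def2-TZVP is estimated as the one at M06-2X/def2-TZVP less 4.5 kcal/mol, give or take 0.9 kcal/mol, that span's farthest reach from its median; that margin is on the change of level alone. This step by the rule: -59.5 kcal/mol less 4.5 kcal/mol comes to -64.0 kcal/mol; the calculation at ωB97M-V/def2-TZVP has -64.1 kcal/mol; the two values lie 0.1 kcal/mol apart, inside the margin.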